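The nitrone `CC/[CH:3]=[N+:4](/C)[O-:2]` carries an ethyl group on C3 and a methyl group on N4, and O2 bears the formal negative charge. The alkene `CNC(=O)[CH:5]=[CH2:6]` has the methylcarbamoyl group on C5, while C6 is a bare methylene end. In the other member, `COC[CH:5]=[CH2:6]`, a methoxymethyl group stands on C5 instead. Two bonds form, C3-C6 and O2-C5. The product `CC[C@@H]1C[C@H](C(=O)NC)ON1C` is a five-membered ring. The one change therefore sits directly on an atom that receives a new bond.

What should that change do? The forecaster reasoned that the methoxymethyl group would leave the double bond much like that of a plain terminal alkene. It reasoned that the methylcarbamoyl group would conjugate with the double bond and make C6 more electrophilic. The nitrone carbon should then be a better match for that partner. The forecaster thought the amide nitrogen would temper this gain. The forecaster expected the methylcarbamoyl member to have the lower barrier, and it guessed the size of the gap as well.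

Unless the sentence names something else, read every energy as electronic energy at ωB97M-V/def2-TZVP on geometries from B3LYP-D3(BJ)/def2-SVP in the gas phase and every barrier as measured from the separated molecules. The blind forecast that the methylcarbamoyl member would have the lower barrier holds: the barrier in electronic energy above the separated molecules at ωB97M-V/def2-TZVP//B3LYP-D3(BJ)/def2-SVP in the gas phase for the methoxymethyl member, 12.8 kcal/mol, is higher than that for the methylcarbamoyl member, 8.8 kcal/mol. As to size, the blind forecast of 3.0 kcal/mol for the gap by which the methylcarbamoyl member would lie below the other, both barriers taken in electronic energy above the separated molecules at ωB97M-V/def2-TZVP//B3LYP-D3(BJ)/def2-SVP in the gas phase, came out 1.0 kcal/mol too small, which counts as a hit. In the calculation, the barrier in electronic energy above the separated molecules at ωB97M-V/def2-TZVP//B3LYP-D3(BJ)/def2-SVP in the gas phase of the methylcarbamoyl member lies 4.0 kcal/mol below that of the methoxymethyl member.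

Which bond should be examined at the transition state? The varied group stands on C5, and the new bond at that atom is O2-C5. O2-C5 at the transition state of the methylcarbamoyl member, 2.21 Å, is longer than that bond at the transition state of the methoxymethyl member, 2.15 Å. The bond orders are of Wiberg's kind, in the IAO basis, at B3LYP-D3(BJ)/def2-SVP, and the share of its change in bond order that O2-C5 has made at the transition state of the methoxymethyl member, 34%, and that at the transition state of the methylcarbamoyl member, 32%, are about the same.

The other new bond is C3-C6, at the opposite end of the alkene. C3-C6 at the transition state of the methylcarbamoyl member, 2.08 Å, is shorter than that bond at the transition state of the methoxymethyl member, 2.16 Å. Its bond order tells the next part: C3-C6 stands at 41% of its change in bond order at the transition state of the methoxymethyl member, and C3-C6 stands at 46% of its change in bond order at the transition state of the methylcarbamoyl member.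

Where do the two saddle points stand on the path? The transition state is early in both members.

And where does the step end? At the product side, the reaction energy in electronic energy between the separate, relaxed molecules of the two sides at ωB97M-V/def2-TZVP//B3LYP-D3(BJ)/def2-SVP in the gas phase for the methoxymethyl member, -35.0 kcal/mol, and that for the methylcarbamoyl member, -35.8 kcal/mol, are about the same.

Beside the first pair of barriers stands a second pair, where the barrier in electronic energy above the separated molecules at B3LYP-D3(BJ)/def2-SVP in the gas phase for the methylcarbamoyl member, 2.8 kcal/mol, is lower than that for the methoxymethyl member, 7.7 kcal/mol.

Does the C3-C6 distance at the transition state go along with the barrier here?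

In this pair the lower barrier in electronic energy above the separated molecules at ωB97M-V/def2-TZVP//B3LYP-D3(BJ)/def2-SVP in the gas phase goes with the shorter C3-C6 distance at the transition state.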